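As drawn, the cyclopentadiene ring carries a methyl carbonate group on one alkene carbon and, on its one saturated carbon, a methyl group beside a methyl ester group: `COC(=O)O[C:5]1=[CH:3][CH:2]=[CH:6][C@:8]1(C)[C:1](=O)OC>>COC(=O)O[C:5]1=[C:8](C)[C@@H:6]([C:1](=O)OC)[CH:2]=[CH:3]1`. As drawn, from left to right, this step is a [1,5]-sigmatropic shift of an acyl group around a cyclopentadiene ring. In the reactant the five ring carbons are C5, C3, C2, C6 and C8. C5 bears the oxygen of the carbonate group. C8 is the saturated ring carbon, a stereocentre with four carbon neighbours: C5 and C6 in the ring, the methyl carbon, and C1, the carbonyl carbon of the ester group. The acyl group in question is the methoxycarbonyl unit built on C1. The two ring double bonds are C5-C3 and C2-C6, linked through the single bond C3-C2, and C3, C2 and C6 each bear one hydrogen. C8 has two ring neighbours: C6, which bears hydrogen, and C5, which bears oxygen. The atom that receives C1 is C6. C1-C8 breaks and C1-C6 forms, and these are the two bonds that vanish or appear as drawn. The remaining four changes lie in the ring: C8-C5 rises to a double bond, C2-C3 rises to a double bond, C6-C2 drops to a single bond and C3-C5 drops to a single bond. The carbonate group on C5 and the methyl group on C8 stay on those atoms on both sides of the arrow, and the ester group keeps its carbonyl oxygen and its methoxy group. The product is again a cyclopentadiene, with its diene running over C8-C5 and C2-C3. Its saturated ring carbon is C6, a new stereocentre that bears hydrogen and the ester group, and C8 is an alkene carbon that bears the methyl group. Counted from the reactant at its lowest located minimum; in this class one molecule passes through the saddle point; all at B3LYP-D3(BJ)/def2-SVP, geometries and harmonic frequencies too, as an ideal gas at 298.15 K and 1 atm. A Gibbs free energy of activation adds to the electronic barrier the changes in zero-point energy, thermal enthalpy and, times minus the temperature, entropy. This reaction's barrier: 29.3 kcal/mol in electronic energy, 28.4 kcal/mol in free energy; the correction is -0.9 kcal/mol. 145 reactions counted for the class: a median correction of -0.6 kcal/mol, four in five between -1.4 kcal/mol and +0.1 kcal/mol; here it lies inside that range. For a further reaction of the class: its electronic barrier less 0.6 kcal/mol, margin 0.8 kcal/mol: enough in at least four of five counted reactions. 29.3 kcal/mol less 0.6 kcal/mol leaves 28.7 kcal/mol; computed: 28.4 kcal/mol; the gap, 0.3 kcal/mol, lies inside the margin.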